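The same two molecules stand at the start of both paths, and the paths differ in how the atoms of these molecules pair up. One molecule is the five-membered ring `O=C1CC[N+:3](=[CH2:8])[N-:5]1`. In it, N3 carries a positive formal charge and a doubly bonded methylene carbon, C8, while the neighbouring N5 carries a negative formal charge. The other molecule is the terminal alkyne `Fc1cccc([C:9]#[CH:2])c1`, whose triple bond joins C9, the carbon that bears the fluorophenyl ring, to C2, the carbon that bears hydrogen. Either end of the alkyne can meet C8, and the other end then meets N5. On the substituted carbon at nitrogen path, `O=C1CC[N+:3](=[CH2:8])[N-:5]1.Fc1cccc([C:9]#[CH:2])c1>>O=C1CC[N:3]2[CH2:8][CH:2]=[C:9](c3cccc(F)c3)[N:5]12`, C8-C2 and N5-C9 form. On the substituted carbon at carbon path, `O=C1CC[N+:3](=[CH2:8])[N-:5]1.Fc1cccc([C:9]#[CH:2])c1>>O=C1CC[N:3]2[CH2:8][C:9](c3cccc(F)c3)=[CH:2][N:5]12`, C8-C9 and N5-C2 form. The name of each path says which atom C9 joins: nitrogen N5 or carbon C8. In both, C8-N3 drops to a single bond and C2-C9 drops to a double bond, and the formal charges on N3 and N5 are gone from the drawn product. Three questions are open. How far have the new bonds come at each transition state? How high is each barrier? Can a winner be named between the two paths?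

Geometry comes first, beginning with the pairing that joins C9 to N5. The optimised structure has 2.11 Å for C8-C2 and 2.54 Å for N5-C9 at the transition state of the substituted carbon at nitrogen path. Bond orders then tell how far each bond has come: bond orders are Wiberg bond orders in the IAO basis, at B3LYP-D3(BJ)/def2-SVP. Which of the two new bonds has come further on this path? C8-C2 is further along than N5-C9 at the transition state of the substituted carbon at nitrogen path. Now the pairing that joins C9 to C8. Its saddle point shows 2.28 Å for C8-C9 and 2.11 Å for N5-C2 at the transition state of the substituted carbon at carbon path. The same question applies here: which new bond has come further? At the transition state of the substituted carbon at carbon path, N5-C2 and C8-C9 are about equally far along.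

The next question is the height of the two barriers. Unless something else is named, barriers are counted from the separated molecules and given in electronic energy, in the gas phase, at ωB97M-V/def2-TZVP//B3LYP-D3(BJ)/def2-SVP. For the two saddle points the calculation finds that the barrier in electronic energy above the separated molecules at ωB97M-V/def2-TZVP//B3LYP-D3(BJ)/def2-SVP in the gas phase on the substituted carbon at nitrogen path, 9.0 kcal/mol, and that on the substituted carbon at carbon path, 10.0 kcal/mol, are about the same. For the gap itself, the barrier in electronic energy above the separated molecules at ωB97M-V/def2-TZVP//B3LYP-D3(BJ)/def2-SVP in the gas phase of the substituted carbon at carbon path and that of the substituted carbon at nitrogen path lie 1.0 kcal/mol apart, which counts as about the same. As for the verdict, the substituted carbon at nitrogen path and the substituted carbon at carbon path lie too close to name a winner.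

The two products carry the fluorophenyl ring on different carbons: in one it stands on the alkene carbon bonded to N5, in the other on the alkene carbon bonded to C8. How do their reaction energies compare? The reaction energy in electronic energy between the separate, relaxed molecules of the two sides at ωB97M-V/def2-TZVP//B3LYP-D3(BJ)/def2-SVP in the gas phase on the substituted carbon at nitrogen path, -58.1 kcal/mol, is higher than that on the substituted carbon at carbon path, -59.7 kcal/mol.

What sets the two transition states apart can be asked one measure at a time. How much of their change in bond order have the forming bonds made? The mean share of their change in bond order that the two forming bonds have made at the transition state of the substituted carbon at nitrogen path, 26%, and that at the transition state of the substituted carbon at carbon path, 30%, are about the same. How evenly do the two new bonds of each path advance? The synchronicity at the transition state of the substituted carbon at nitrogen path, 0.58, is smaller than that at the transition state of the substituted carbon at carbon path, 0.98. Where does the saddle point stand on the way from the starting molecules to the products? The transition state is early in both paths. A second pair of barriers remains for the reader to set beside the first pair: the barrier in electronic energy above the separated molecules at B3LYP-D3(BJ)/def2-SVP in the gas phase on the substituted carbon at carbon path, 6.3 kcal/mol, is higher than that on the substituted carbon at nitrogen path, 3.2 kcal/mol.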